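I start with the drawing: `CO[Si:3]C.COc1cccc([SiH3:9])c1>>COc1cccc([SiH2:9][Si@H:3](C)OC)c1`. Two bonds have to form, Si3-Si9 and Si3-H9, and one has to break, Si9-H9. I read the atoms. Si3 carries two groups as drawn, a methyl and a methoxy. Si9 carries the ring and three hydrogens, H9 among them. The ring holds its methoxy group meta to Si9. On the right, Si3 has four bonds: to methyl, to methoxy, to the former H9 and to Si9. Si9 keeps the ring and two hydrogens. So H9 changes silicon, and the two silicon atoms end up joined. As drawn, from left to right, this step is an insertion of a silylene into the Si-H bond of a hydrosilane.

Now the geometries. The saddle point and the minima on both sides were optimised at B3LYP-D3(BJ)/def2-SVP, in gas phase. Every other level I use is a single point on those geometries. I have three questions. How high is the barrier? What is the reaction energy? How much do both numbers differ from level to level?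

I need a convention for the energies. What follows is electronic energy at B3LYP-D3(BJ)/def2-SVP in the gas phase, with each barrier counted from the separated molecules, wherever nothing else is named. I begin at the geometry's own level. The calculation finds a 7.3 kcal/mol barrier above the separated molecules, in electronic energy at B3LYP-D3(BJ)/def2-SVP in the gas phase. For the two sides of the drawing, it gives a -42.3 kcal/mol reaction energy between the separate, relaxed molecules of the two sides, in electronic energy at B3LYP-D3(BJ)/def2-SVP in the gas phase.

I commit to that pair and take the next level. Here the step has a 12.9 kcal/mol barrier above the separated molecules, in electronic energy at B3LYP/def2-SVP//B3LYP-D3(BJ)/def2-SVP in the gas phase. The reaction energy comes out as a -34.2 kcal/mol reaction energy between the separate, relaxed molecules of the two sides, in electronic energy at B3LYP/def2-SVP//B3LYP-D3(BJ)/def2-SVP in the gas phase. What does the dispersion term do to the barrier? At B3LYP-D3(BJ)/def2-SVP, in electronic energy, the D3(BJ) dispersion term lowers the barrier, counted from the separated molecules, by 5.6 kcal/mol.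

One level remains, on the same structures. The computed climb is a 7.4 kcal/mol barrier above the separated molecules, in electronic energy at ωB97X-D/def2-SVP//B3LYP-D3(BJ)/def2-SVP in the gas phase. The two sides now stand at a -44.3 kcal/mol reaction energy between the separate, relaxed molecules of the two sides, in electronic energy at ωB97X-D/def2-SVP//B3LYP-D3(BJ)/def2-SVP in the gas phase. I set this barrier against the one I began with. Going from B3LYP-D3(BJ)/def2-SVP to ωB97X-D/def2-SVP//B3LYP-D3(BJ)/def2-SVP, in electronic energy in the gas phase, moves the barrier, counted from the separated molecules, by 0.1 kcal/mol: the two values count as about the same.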